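`C[CH:2](O[C:3](N)=[O:6])[C:8](N)=O`

The bonds to be made and broken, C2-C3, C8-O6 and C2-C8, carry their atom labels in the reaction as drawn, `C[CH:2](O[C:3](N)=[O:6])[C:8](N)=O>>C[CH:2]1O[C:3]1(N)[O:6][C:8](N)=O`. A carbon-carbon bond forms, a carbon-oxygen bond forms, a carbon-carbon bond breaks and a carbon-oxygen double bond becomes a single bond: this pattern the step shares with the other members of its class, steps that start from one molecule, all from two public data sets, all recomputed alike. The sorting looks at the changing bonds and at which of them share an atom, at nothing beyond in the molecule; the members hold up to 10 non-hydrogen atoms. The reactant is a carbamate ester. Its C2 carries a methyl group, a hydrogen, the ester oxygen and C8, the carbon of a primary amide group with its amino group and carbonyl oxygen. The ester oxygen links C2 to C3, the carbamate carbon, which bears an amino group and the double-bonded O6. C2 and C3 are thus separated by one oxygen atom, and neither C2 and C3 nor C8 and O6 are bonded in the reactant. In the step C2-C8 breaks, C8-O6 forms as a new bond, C2-C3 forms as a new bond, and C3-O6 drops to a single bond. At the saddle point the reacting atoms C2, C3, O6 and C8 form a ring of four atoms. The product is an oxirane, with a three-membered ring of C2, C3 and the former ester oxygen. In it C2 bears the methyl group and the hydrogen, C3 bears the amino group and O6, and O6 is now the ester oxygen of a carbamate group whose carbon is C8. Geometries from B3LYP-D3(BJ)/def2-SVP; on them electronic energies in the gas phase, barriers from the minimum at the reactant end of the path. This step's barrier is 92.7 kcal/mol at B3LYP-D3(BJ)/def2-SVP and 92.9 kcal/mol at ωB97M-V/def2-TZVP: it moves by +0.2 kcal/mol. Over 119 steps of the class, computed alike, that change has a median of -0.3 kcal/mol; its middle eight tenths run from -3.0 kcal/mol to +3.2 kcal/mol: this step lies inside that span. In the median the class hardly moves, by -0.3 kcal/mol: what matters is the allowance; the barrier at ωB97M-V/def2-TZVP of a next step computed alike is estimated by its barrier at B3LYP-D3(BJ)/def2-SVP with the class's median added, give or take 3.5 kcal/mol: of the steps counted, eight of ten or more bear that out. With nothing added this step's barriers at B3LYP-D3(BJ)/def2-SVP and at ωB97M-V/def2-TZVP lie 0.2 kcal/mol apart; with the median added the sum reads 92.4 kcal/mol and misses by 0.5 kcal/mol: within the allowance; here the barrier at B3LYP-D3(BJ)/def2-SVP taken as it is lies nearer than the sum. The 119 steps counted include this step.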